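`C[Se@@:3](=[O:1])[CH2:9][CH2:2]c1ccoc1`

What does it do to the barrier and the transition state of this elimination when the group on C2 is a 2-fluorophenyl group in place of a 3-furyl group?

One group is changed and nothing else: `C[Se@@:3](=[O:1])[CH2:9][CH2:2]c1ccoc1` carries the 3-furyl group on C2, and `C[Se@](=O)CCc1ccccc1F` carries the 2-fluorophenyl group. The labelled reaction of the 2-fluorophenyl member is `C[Se@:3](=[O:1])[CH2:9][CH2:2]c1ccccc1F>>C[Se:3][OH:1].Fc1ccccc1[CH:2]=[CH2:9]`, and the 3-furyl member has the same labels on its reacting atoms. Reading the drawing, H2-C2 breaks, H2-O1 forms, C9-Se3 breaks, O1-Se3 drops to a single bond, and C2-C9 rises to a double bond. H2, O1, Se3, C9 and C2 form a ring of five atoms at the transition state of the 2-fluorophenyl member. The varied group sits directly on a reacting atom: C2 loses H2 and keeps its bond to C9. How high is the barrier in each member? How far has each bond come at each transition state, and where does each step end?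

Unless something else is named, an energy here is an electronic energy at ωB97M-V/def2-TZVP on geometries from B3LYP-D3(BJ)/def2-SVP in the gas phase, and a barrier is counted from the reactant at its lowest located minimum. For this one exchange on C2, from the 3-furyl member to the 2-fluorophenyl member the barrier in electronic energy above the reactant at its lowest located minimum at ωB97M-V/def2-TZVP//B3LYP-D3(BJ)/def2-SVP in the gas phase goes down by 1.3 kcal/mol, from 26.3 kcal/mol to 25.0 kcal/mol.

Now the transition states, where by bond order is meant the Wiberg bond order in the IAO basis, at B3LYP-D3(BJ)/def2-SVP. The transition state is central in both members. The bonds to ask about now are H2-C2, on the carbon that bears the changed group, and H2-O1, which takes up the hydrogen. The two members are about the same in the mean share of their change in bond order that the three forming and breaking bonds have made, the share of its change in bond order that H2-O1 has made, the share of its change in bond order that H2-C2 has made and the synchronicity, all at the transition state. Within each member, at the transition state of the 3-furyl member, H2-C2 and H2-O1 are about equally far along, and H2-C2 and H2-O1 are about equally far along at the transition state of the 2-fluorophenyl member.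

The other breaking bond is C9-Se3, one bond away from C2. How far has it come in each member? In the calculation, C9-Se3 has covered 39% of the way to its product bond order at the transition state of the 3-furyl member, and C9-Se3 has covered 34% of the way to its product bond order at the transition state of the 2-fluorophenyl member. H2-C2 is further along than C9-Se3 at the transition state of the 2-fluorophenyl member.

The 2-fluorophenyl member ends in `C[Se]O` and `C=Cc1ccccc1F`, the 3-furyl member in that same selenium compound and `C=Cc1ccoc1`. For these two ends, the reaction energy in electronic energy between the separate, relaxed molecules of the two sides at ωB97M-V/def2-TZVP//B3LYP-D3(BJ)/def2-SVP in the gas phase for the 2-fluorophenyl member, 3.2 kcal/mol, is higher than that for the 3-furyl member, 1.2 kcal/mol. Finally, the barrier in electronic energy above the reactant at its lowest located minimum at B3LYP-D3(BJ)/def2-SVP in the gas phase for the 3-furyl member, 19.6 kcal/mol, is higher than that for the 2-fluorophenyl member, 18.1 kcal/mol.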